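The forecaster saw the structures, the list of bonds that change, the level and the medium; it saw no number of the calculation. The step in question is `Clc1ccccc1[C:10]1=[CH:4][CH2:11][CH:7]=[CH:3][CH2:1]1>>Clc1ccccc1-[c:10]1[cH:4][cH:11][cH:7][cH:3][cH:1]1.[H][H]`. The step drawn here, read from left to right, is a loss of dihydrogen from a cyclohexa-1,4-diene to an arene.

The six-membered ring on the left runs C10, C4, C11, C7, C3, C1 and back to C10. It holds two saturated carbons, C1 and C11, opposite each other. C1 bears H1 and C11 bears H11. The drawn double bonds are C4-C10 and C3-C7, and C10 carries the ortho-chlorophenyl ring. On the right of the arrow the ring is aromatic, and the two hydrogens have left as one molecule. H11-H1 forms, while H11-C11 and C1-H1 break.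

From these structures the forecaster pictured one cyclic transition state. It reasoned that both carbon-hydrogen bonds would stretch while H11-H1 formed and the ring electrons reorganised. The forecaster assumed that the two carbon-hydrogen bonds would change synchronously. The forecaster argued that the barrier should reflect a cost paid in advance, because two carbon-hydrogen bonds would have to stretch before the new bond and the new ring repaid it. The forecaster judged that the chlorinated ring on C10 should lower that barrier slightly. It thought the chlorine itself would be a spectator. At the saddle point the forecaster expected the breaking bonds to be clearly elongated. It expected H11-H1 to be still beyond its final length. The forecaster concluded that the transition state would be central because both bond changes should stand at a comparable stage.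

The calculation locates a structure with a single imaginary frequency of 1455i cm-1, and the path runs in one stage. Resolved by bond, H11-H1 makes up 48% of the stretching of the three forming and breaking bonds in the imaginary mode, H11-C11 makes up 26% of the stretching of the three forming and breaking bonds in the imaginary mode and C1-H1 makes up 27% of the stretching of the three forming and breaking bonds in the imaginary mode.

The distances are the next matter, and the hydrogen pair comes first. For this pair the calculation has H11-H1 measuring 0.76 Å at the product end of the path and H11-H1 measuring 1.03 Å at the transition state. The forecast of 1.05 Å for H11-H1 came out 0.02 Å too long, which counts as a hit.

The bond from H11 to the ring is the next distance to consider. The optimised structures have H11-C11 measuring 1.11 Å at the reactant end of the path and H11-C11 measuring 1.50 Å at the transition state. The forecast of 1.45 Å for H11-C11 came out 0.05 Å too short, which counts as a hit.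

The opposite side of the ring holds the second breaking bond. There the computed path shows C1-H1 measuring 1.11 Å at the reactant end of the path and C1-H1 measuring 1.50 Å at the transition state. H11-C11 at the transition state, 1.50 Å, and C1-H1, 1.50 Å, are about the same.

Distances give one view of the structure, and the electron count between atoms gives another. By bond order is meant the Wiberg bond order in the IAO basis, by charge the IAO charge, at B3LYP-D3(BJ)/def2-SVP. The three bonds to hydrogen stand at a bond order of 0.42 for H11-H1 at the transition state, a bond order of 0.46 for H11-C11 and a bond order of 0.46 for C1-H1.

Four ring bonds start from the two saturated carbons, and all four are drawn single on the left. Around C11 the ring shows a bond order of 1.19 for C11-C4 and a bond order of 1.19 for C11-C7. Around C1 it shows a bond order of 1.15 for C10-C1 and a bond order of 1.20 for C1-C3. The two bonds drawn double on the left have a bond order of 1.64 for C4-C10 and a bond order of 1.70 for C3-C7.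

Each breaking bond joins a ring carbon to a hydrogen, so four atoms invite a comparison of charges. The hydrogen on C11 shows a charge of 0.14 e on H11 at the reactant end of the path and a charge of 0.04 e on H11 at the transition state. Its carbon shows a charge of -0.24 e on C11 at the reactant end of the path and a charge of -0.15 e on C11 at the transition state. The hydrogen on the opposite carbon has a charge of 0.14 e on H1 at the reactant end of the path and a charge of 0.04 e on H1 at the transition state. That carbon has a charge of -0.24 e on C1 at the reactant end of the path and a charge of -0.16 e on C1 at the transition state.

How far has each bond come? H11-H1 has made 42% of its change in bond order. Of the two breaking bonds, H11-C11 has made 50% of its change in bond order, and C1-H1 has made 50% of its change in bond order. At the transition state, H11-C11 and C1-H1 are about equally far along, and along the path H11-C11 and C1-H1 change together. On average the three forming and breaking bonds stand at 47% of their change in bond order at the transition state. The blind forecast that the transition state would be central holds: the saddle point is central.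

The energy of the step remains. Energies are given in electronic energy at ωB97M-V/def2-TZVP//B3LYP-D3(BJ)/def2-SVP in the gas phase, unless something else is named, and a barrier is counted from the reactant at its lowest located minimum. For the overall step the calculation reports a reaction energy in electronic energy between the separate, relaxed molecules of the two sides at ωB97M-V/def2-TZVP//B3LYP-D3(BJ)/def2-SVP in the gas phase that comes to 1.5 kcal/mol. Two continuum treatments of a polar and an apolar surrounding can be set beside the isolated molecule. Going from the gas phase to the SMD (solvation model based on density) continuum model of acetonitrile at B3LYP-D3(BJ)/def2-SVP, in electronic energy, moves the barrier, counted from the reactant at its lowest located minimum, by 0.3 kcal/mol, which counts as about the same. Going from the gas phase to the SMD (solvation model based on density) continuum model of toluene at B3LYP-D3(BJ)/def2-SVP, in electronic energy, moves the barrier, counted from the reactant at its lowest located minimum, by 0.0 kcal/mol, which counts as about the same. The height of the barrier itself is the final question. The barrier in electronic energy above the reactant at its lowest located minimum in the gas phase, always with the saddle point and the minima on both sides as optimised at B3LYP-D3(BJ)/def2-SVP, comes to 46.7 kcal/mol at B3LYP-D3(BJ)/def2-SVP, 51.6 kcal/mol at B3LYP/6-31G(d), 47.2 kcal/mol at B3LYP-D3(BJ)/def2-TZVP, 46.5 kcal/mol at PBE0-D3(BJ)/def2-TZVP and 50.5 kcal/mol at ωB97M-V/def2-TZVP. The blind forecast of 43.0 kcal/mol for the barrier in electronic energy above the reactant at its lowest located minimum at ωB97M-V/def2-TZVP//B3LYP-D3(BJ)/def2-SVP in the gas phase came out 7.5 kcal/mol too low.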